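`C[N:9]=[N+:8]=[N-:3].C[C:5]#[C:2]c1cc(F)cc(F)c1`

Student: What does the group on C2 do to the barrier when methyl azide adds to these two alkynes?

Tutor: Begin with the drawings. The 3,5-difluorophenyl member runs as `C[N:9]=[N+:8]=[N-:3].C[C:5]#[C:2]c1cc(F)cc(F)c1>>C[n:9]1[n:8][n:3][c:2](-c2cc(F)cc(F)c2)[c:5]1C`. The (methoxycarbonyl)methyl member runs as `C[N:9]=[N+:8]=[N-:3].COC(=O)C[C:2]#[C:5]C>>COC(=O)C[c:2]1[n:3][n:8][n:9](C)[c:5]1C`. Both start from methyl azide, whose methyl group sits on N9, and both alkynes carry a methyl group on C5. N9-C5 and N3-C2 form, and the product holds a ring of five atoms. Only the group on C2 is changed, and C2 is an atom that takes on a new bond. In one member an aryl ring is joined directly to C2; in the other a methylene stands between C2 and the ester group.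

Here is what a forecaster expected from the structures alone. One would expect the (methoxycarbonyl)methyl alkyne to behave like a plain dialkyl alkyne, with its ester acting only inductively across the methylene. The forecaster argued that the aryl ring would conjugate with the triple bond and delocalize the charge building at C2. The two fluorines should lower the alkyne's accepting orbital and strengthen its interaction with the azide's terminal nitrogen. The forecaster concluded that the 3,5-difluorophenyl member would have the lower barrier by a moderate margin.

The setting, unless another is named: electronic energy, ωB97M-V/def2-TZVP//B3LYP-D3(BJ)/def2-SVP, the gas phase, with a barrier measured from the complex of the two partners. The blind forecast that the 3,5-difluorophenyl member would have the lower barrier does not hold: the barrier in electronic energy above the complex of the two partners at ωB97M-V/def2-TZVP//B3LYP-D3(BJ)/def2-SVP in the gas phase for the (methoxycarbonyl)methyl member, 23.6 kcal/mol, is lower than that for the 3,5-difluorophenyl member, 26.0 kcal/mol. As to the margin, the blind forecast of 2.5 kcal/mol for the gap by which the 3,5-difluorophenyl member would lie below the other, both barriers taken in electronic energy above the complex of the two partners at ωB97M-V/def2-TZVP//B3LYP-D3(BJ)/def2-SVP in the gas phase, came out 4.9 kcal/mol too large. Put from one member to the other, the barrier in electronic energy above the complex of the two partners at ωB97M-V/def2-TZVP//B3LYP-D3(BJ)/def2-SVP in the gas phase of the 3,5-difluorophenyl member lies 2.4 kcal/mol above that of the (methoxycarbonyl)methyl member.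

Now turn to the transition states. The charges are IAO charges and the bond orders are of Wiberg's kind, in the IAO basis, at B3LYP-D3(BJ)/def2-SVP. Start with N3-C2, the bond on the changed atom, and set it beside N9-C5. At the transition state of the 3,5-difluorophenyl member, N3-C2 and N9-C5 are about equally far along. At the transition state of the (methoxycarbonyl)methyl member, N3-C2 and N9-C5 are about equally far along. On the position along the path, the transition state is early in both members. Atom by atom and bond by bond, the two members are about the same in the mean share of their change in bond order that the two forming bonds have made, the charge on N9, the charge on N3, the charge on C5 and the charge on C2, all at the transition state. One quantity does set the members apart: the synchronicity at the transition state of the (methoxycarbonyl)methyl member, 0.92, is smaller than that at the transition state of the 3,5-difluorophenyl member, 1.00. Where the step ends, the reaction energy in electronic energy between the minima at the two ends of the path at ωB97M-V/def2-TZVP//B3LYP-D3(BJ)/def2-SVP in the gas phase for the (methoxycarbonyl)methyl member, -73.0 kcal/mol, is lower than that for the 3,5-difluorophenyl member, -70.1 kcal/mol. The calculation also has a barrier of 22.5 kcal/mol in electronic energy above the complex of the two partners at B3LYP-D3(BJ)/def2-SVP in the gas phase for the 3,5-difluorophenyl member. Beside it stands a barrier of 19.5 kcal/mol in electronic energy above the complex of the two partners at B3LYP-D3(BJ)/def2-SVP in the gas phase for the (methoxycarbonyl)methyl member.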